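A: The forecaster's first thought came from the drawing alone. The step as drawn is `C[SiH:6](C)[O:8]/[CH:1]=[CH:2]\[C:9](c1ccccc1)=[O:7]>>C[SiH:6](C)[O:7]/[C:9](c1ccccc1)=[CH:2]\[CH:1]=[O:8]`.

The step drawn here, read from left to right, is a 1,5-shift of a silyl group between the two oxygens of a silyl enol ether of a 1,3-dicarbonyl compound.

B: What can anyone read off those structures?

A: Silicon, with its two methyl groups and one hydrogen, sits on O8, and O8 sits on C1. C1 is double-bonded to C2, C2 is joined to C9, and C9 carries the phenyl group and the carbonyl oxygen O7. O7-Si6 forms and O8-Si6 breaks.

B: And that first thought?

A: The forecaster reasoned that the cis double bond would hold O7 and O8 on the same side. It reasoned that O7 could then attack silicon with no twisting of the chain.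

B: What should silicon look like on the way across?

A: The forecaster pictured a five-coordinate silicon in a trigonal bipyramid. The two oxygens would be axial, with the methyl groups and the hydrogen equatorial.

B: What about the height of the pass?

A: The forecaster argued that the small hydrogen on silicon would make silicon accessible. It reasoned that the conjugated chain would spread the developing charge across the oxygens. It concluded that both features should ease the barrier.

B: And the lengths?

A: The forecaster expected two silicon-oxygen bonds of similar length at the saddle point, each stretched past a normal single bond. It judged that the phenyl group would conjugate with the enol ether in the product, and that this would slightly favour the product. It guessed that O7-Si6 would be a bit longer than O8-Si6. The forecaster concluded that the transition state would be central.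

B: Now the calculation. What convention do its energies follow?

A: Unless something else is named, an energy here is an electronic energy at ωB97M-V/def2-TZVP on geometries from B3LYP-D3(BJ)/def2-SVP in the gas phase, and a barrier is counted from the minimum at the reactant end of the path.

B: How high is the pass, then?

A: The calculation gives a barrier of 7.3 kcal/mol in electronic energy above the minimum at the reactant end of the path at ωB97M-V/def2-TZVP//B3LYP-D3(BJ)/def2-SVP in the gas phase. The blind forecast of 18.0 kcal/mol for the barrier in electronic energy above the minimum at the reactant end of the path at ωB97M-V/def2-TZVP//B3LYP-D3(BJ)/def2-SVP in the gas phase lies 10.7 kcal/mol over the calculated value.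

B: And between the two ends of the path?

A: Here the path shows a 0.7 kcal/mol reaction energy in electronic energy between the minima at the two ends of the path at ωB97M-V/def2-TZVP//B3LYP-D3(BJ)/def2-SVP in the gas phase.

B: Is the saddle point a proper one?

A: The optimised structure has a single imaginary frequency of 131i cm-1. O7-Si6 makes up 49% of the stretching of the two forming and breaking bonds in the imaginary mode, and O8-Si6 makes up 51% of the stretching of the two forming and breaking bonds in the imaginary mode.

B: Take the new bond.

A: The saddle point has an O7-Si6 distance of 1.94 Å at the transition state. The forecast of 2.02 Å for O7-Si6 is 0.08 Å longer than the calculated value and counts as a hit. The path closes with an O7-Si6 distance of 1.72 Å at the product end of the path.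

B: And the bond being lost?

A: The path opens with an O8-Si6 distance of 1.72 Å at the reactant end of the path. The saddle point has an O8-Si6 distance of 1.92 Å at the transition state. The forecast of 1.94 Å for O8-Si6 is 0.02 Å longer than the calculated value and counts as a hit. By bond order is meant the Wiberg bond order in the IAO basis, by charge the IAO charge, at B3LYP-D3(BJ)/def2-SVP.

B: What happens along the chain between the oxygens?

A: As drawn, C9-C2 and C1-O8 rise to double bonds, while O7-C9 and C2-C1 drop to single bonds. The saddle point has a bond order of 1.30 for C9-C2 at the transition state and a bond order of 1.41 for C1-O8. Beside them stand a bond order of 1.40 for O7-C9 and a bond order of 1.42 for C2-C1.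

B: How far have the two silicon-oxygen bonds come?

A: The saddle point carries a bond order of 0.45 for O7-Si6 and a bond order of 0.46 for O8-Si6. O7-Si6 has made 61% of its change in bond order, and O8-Si6 has made 36% of its change in bond order. The two forming and breaking bonds have made 49% of their change in bond order on average. The blind forecast that the transition state would be central holds: the saddle point is central.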